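`CC[CH:1]=[N+:4]=[N-:6].C/[N:8]=[CH:2]/CC(F)(F)F`

Bonds to make here: C1-C2 forms and N6-N8 forms, in `CC[CH:1]=[N+:4]=[N-:6].C/[N:8]=[CH:2]/CC(F)(F)F>>CC[C@H:1]1[N:4]=[N:6][N:8](C)[C@@H:2]1CC(F)(F)F`. As drawn, from left to right, this step is a 1,3-dipolar cycloaddition of a diazo compound to an imine. The diazo compound `CC[CH:1]=[N+:4]=[N-:6]` brings the three-atom unit: C1, N4 and N6 in a row, with C1 carrying an ethyl group and one hydrogen. As drawn, N4 has the formal plus charge and N6, the terminal nitrogen, has the formal minus charge. The imine `C/[N:8]=[CH:2]/CC(F)(F)F` brings the two-atom unit, the double bond between C2 and N8. C2 carries one hydrogen and a methylene that leads to a trifluoromethyl group; N8 carries a methyl group. On the diazo side, C1-N4 drops to a single bond. On the imine side, C2-N8 drops to a single bond. New in `CC[C@H:1]1[N:4]=[N:6][N:8](C)[C@@H:2]1CC(F)(F)F` is a five-membered ring of C1, N4, N6, N8 and C2, with both formal charges gone. C1 and C2 are now stereocentres, each bearing a hydrogen and its side group, and N8 is a neutral nitrogen bonded to N6, C2 and its methyl group. On geometries from B3LYP-D3(BJ)/def2-SVP throughout: electronic energies in the gas phase, with barriers from the separated molecules. This step's barrier is 13.8 kcal/mol at B3LYP-D3(BJ)/def2-SVP and 16.5 kcal/mol at B3LYP-D3(BJ)/def2-TZVP: it moves by +2.7 kcal/mol. Over 67 steps of the class, computed alike, that change has a median of +3.3 kcal/mol; its middle eight tenths run from +2.3 kcal/mol to +4.8 kcal/mol: this step lies inside that span. Take the barrier at B3LYP-D3(BJ)/def2-SVP of a next step computed alike and add the median of its class; the barrier at B3LYP-D3(BJ)/def2-TZVP should lie within 1.5 kcal/mol of that: it held in eight of ten or more of these steps. With nothing added this step's barriers at B3LYP-D3(BJ)/def2-SVP and at B3LYP-D3(BJ)/def2-TZVP lie 2.7 kcal/mol apart; the sum with the median, 17.1 kcal/mol, is 0.6 kcal/mol off, within the allowance. This step is one of the 67 steps counted.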